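`COC(=O)C[c:7]1[n:1][n:2](C)[c:3](=O)[o:5]1`

Which of the bonds C7-O5, N2-C3, C7-N1 and C3-O5 are broken or made in `COC(=O)C[c:7]1[n:1][n:2](C)[c:3](=O)[o:5]1>>COC(=O)C[C:7]#[N+:1][N-:2]C.O=[C:3]=[O:5]`, and what barrier does the step have in two kinds of calculation?

The step drawn here, read from left to right, is a loss of carbon dioxide from a 1,3,4-oxadiazol-2(3H)-one to a nitrile imine.

C7-O5 and N2-C3 have to break, and these are the two bonds lost from the ring. No new pair of atoms is joined in this step: what is made is bond order between atoms already bonded, in C7-N1 and in C3-O5.

The reactant `COC(=O)C[c:7]1[n:1][n:2](C)[c:3](=O)[o:5]1` holds a five-membered ring. Going round it, C7 is bonded to N1, N1 to N2, N2 to C3, C3 to O5, and O5 back to C7. C3 carries a carbonyl oxygen outside the ring; this oxygen has no label and stays doubly bonded to C3. N2 carries a methyl group. C7 carries a methylene group, and that methylene leads on to a methyl ester group, drawn unchanged on both sides of the reaction. As drawn, the reactant bears no formal charge.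

The products are `C[N-:2][N+:1]#[C:7]CC(=O)OC` and `O=[C:3]=[O:5]`. The ring is gone, and its atoms are now shared between two molecules. C3 and O5 leave with the carbonyl oxygen as carbon dioxide, in which C3-O5 rises to a double bond. C7, N1 and N2 form an open chain. C7-N1 is drawn there as a triple bond, N1 bears a formal positive charge, and N2 bears a formal negative charge beside its methyl group.

Gas phase, electronic energies, barriers from the reactant at its lowest located minimum; the geometries come from B3LYP-D3(BJ)/def2-SVP.

+0.2 kcal/mol: by so much this step's barrier moves from B3LYP/def2-SVP, 56.1 kcal/mol, to B3LYP-D3(BJ)/def2-SVP, 56.3 kcal/mol.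

For that change the class's median is +0.1 kcal/mol over 83 steps computed alike; eight of ten lie between -0.2 kcal/mol and +0.2 kcal/mol; this step lies at the upper edge of that span.

A small median move, +0.1 kcal/mol: what counts on a next step of this class computed alike is the allowance, 0.3 kcal/mol around the barrier at B3LYP/def2-SVP with the median added: it held in eight of ten or more of these steps.

For this step too the sum came within the allowance: 56.2 kcal/mol, 0.1 kcal/mol from its barrier at B3LYP-D3(BJ)/def2-SVP; with nothing added the two barriers lie 0.2 kcal/mol apart; this step is one of the 83 steps counted.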